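Two bonds have to be made in `CC(=O)N/[CH:7]=[CH:3]/[CH:2]=[CH:6]/CCC[CH:9]=[CH2:8]>>CC(=O)N[C@@H:7]1[CH2:8][C@H:9]2CCC[C@@H:6]2[CH:2]=[CH:3]1`: C6-C9 and C7-C8. No pair of bonded atoms comes apart. C9-C8, C3-C7 and C6-C2 each drop to a single bond, and C2-C3 rises to a double bond. The product carries a five-membered ring, closed through three methylene carbons, fused to a six-membered ring that holds C7, C8, C9, C6, C2 and C3. C7 carries the amide nitrogen on both sides of the arrow, and C8 starts as the terminal methylene end of the chain. As drawn, from left to right, this step is an intramolecular Diels-Alder reaction.

The saddle point and the minima on both sides were optimised at B3LYP-D3(BJ)/def2-SVP in gas phase, and each further level named below is a single point on those structures. At the saddle point the two rings meet at a reacting carbon-carbon bond, with a trans ring fusion. How high is the barrier at the level of the geometry, and how far does that number differ at each of the other levels? What value does the reaction energy take at each of them?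

Unless something else is named, an energy here is an electronic energy at B3LYP-D3(BJ)/def2-SVP in the gas phase and a barrier is counted from the reactant at its lowest located minimum. The optimised structures yield a barrier that comes to 23.2 kcal/mol above the reactant at its lowest located minimum, in electronic energy at B3LYP-D3(BJ)/def2-SVP in the gas phase. The step as a whole comes out with a -26.9 kcal/mol reaction energy between the reactant and the product, each at its lowest located minimum, in electronic energy at B3LYP-D3(BJ)/def2-SVP in the gas phase.

The single points begin with the two levels whose names open like that of the geometry's level, one basis set after another. The first of these gives a barrier that comes to 30.5 kcal/mol above the reactant at its lowest located minimum, in electronic energy at B3LYP/6-31G(d)//B3LYP-D3(BJ)/def2-SVP in the gas phase. For the whole step it gives a -21.4 kcal/mol reaction energy between the reactant and the product, each at its lowest located minimum, in electronic energy at B3LYP/6-31G(d)//B3LYP-D3(BJ)/def2-SVP in the gas phase. Set beside the starting value, with B3LYP-D3(BJ)/def2-SVP as the reference, B3LYP/6-31G(d)//B3LYP-D3(BJ)/def2-SVP gives a barrier, counted from the reactant at its lowest located minimum, that is 7.3 kcal/mol higher, in electronic energy in the gas phase. The second of the pair gives a barrier that comes to 26.1 kcal/mol above the reactant at its lowest located minimum, in electronic energy at B3LYP-D3(BJ)/def2-TZVP//B3LYP-D3(BJ)/def2-SVP in the gas phase. Its value for the whole step is a -21.8 kcal/mol reaction energy between the reactant and the product, each at its lowest located minimum, in electronic energy at B3LYP-D3(BJ)/def2-TZVP//B3LYP-D3(BJ)/def2-SVP in the gas phase. As a shift, with B3LYP-D3(BJ)/def2-SVP as the reference, B3LYP-D3(BJ)/def2-TZVP//B3LYP-D3(BJ)/def2-SVP gives a barrier, counted from the reactant at its lowest located minimum, that is 2.9 kcal/mol higher, in electronic energy in the gas phase.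

Another name comes next, on the same structures. The calculation now arrives at a barrier that comes to 22.6 kcal/mol above the reactant at its lowest located minimum, in electronic energy at PBE0-D3(BJ)/def2-TZVP//B3LYP-D3(BJ)/def2-SVP in the gas phase. Here the whole step has a -33.1 kcal/mol reaction energy between the reactant and the product, each at its lowest located minimum, in electronic energy at PBE0-D3(BJ)/def2-TZVP//B3LYP-D3(BJ)/def2-SVP in the gas phase. Counted as a shift, with B3LYP-D3(BJ)/def2-SVP as the reference, PBE0-D3(BJ)/def2-TZVP//B3LYP-D3(BJ)/def2-SVP moves the barrier, counted from the reactant at its lowest located minimum, by no more than 0.6 kcal/mol, in electronic energy in the gas phase: the two values count as about the same.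

The remaining two levels belong together by name, and they are taken here in order of basis set. The first of them supplies a barrier that comes to 26.2 kcal/mol above the reactant at its lowest located minimum, in electronic energy at ωB97X-D/def2-SVP//B3LYP-D3(BJ)/def2-SVP in the gas phase. For the whole step it supplies a -35.8 kcal/mol reaction energy between the reactant and the product, each at its lowest located minimum, in electronic energy at ωB97X-D/def2-SVP//B3LYP-D3(BJ)/def2-SVP in the gas phase. Its shift reads as follows in a full sentence: with B3LYP-D3(BJ)/def2-SVP as the reference, ωB97X-D/def2-SVP//B3LYP-D3(BJ)/def2-SVP gives a barrier, counted from the reactant at its lowest located minimum, that is 3.0 kcal/mol higher, in electronic energy in the gas phase. The final single point supplies a barrier that comes to 27.3 kcal/mol above the reactant at its lowest located minimum, in electronic energy at ωB97M-V/def2-TZVP//B3LYP-D3(BJ)/def2-SVP in the gas phase. The step as a whole then carries a -32.6 kcal/mol reaction energy between the reactant and the product, each at its lowest located minimum, in electronic energy at ωB97M-V/def2-TZVP//B3LYP-D3(BJ)/def2-SVP in the gas phase. For this last level, with B3LYP-D3(BJ)/def2-SVP as the reference, ωB97M-V/def2-TZVP//B3LYP-D3(BJ)/def2-SVP gives a barrier, counted from the reactant at its lowest located minimum, that is 4.1 kcal/mol higher, in electronic energy in the gas phase.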